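`Br[c:4]1o[cH:1][cH:5][cH:3]1.CO/[CH:6]=[CH:7]/C#N`

Student: When somebody quotes the barrier of this cycloaddition, which number is meant?

Tutor: Begin with the ring of six reacting atoms: C4, C3, C5 and C1 of the bromofuran `Br[c:4]1o[cH:1][cH:5][cH:3]1`, and C6 and C7 of the alkene `CO/[CH:6]=[CH:7]/C#N`. C4 carries the bromine, and C4 and C1 are both joined to the ring oxygen. C6 carries the methoxy group and C7 the cyano group. Two new bonds close that ring: C4-C6 forms and C1-C7 forms. Inside the furan, C4-C3 drops to a single bond and C5-C1 drops to a single bond, while C3-C5 rises to a double bond. In the alkene, C6-C7 drops to a single bond. The product is the oxygen-bridged bicycle `CO[C@@H]1[C@@H](C#N)[C@H]2C=C[C@]1(Br)O2`, and the transition state has the endo shape.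

All of that can be read off the drawings. What stays open is a matter of energy. How high does the saddle point lie above the two separate molecules? And does that height stay one number when the same geometries are given to other methods?

Before any value is named, its convention has to be fixed: unless something else is named, an energy here is an electronic energy at ωB97M-V/def2-TZVP on geometries from B3LYP-D3(BJ)/def2-SVP in the gas phase, and a barrier is counted from the separated molecules.

Under that convention the calculation gives a barrier in electronic energy above the separated molecules at ωB97M-V/def2-TZVP//B3LYP-D3(BJ)/def2-SVP in the gas phase that comes to 26.8 kcal/mol.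

Now keep every structure as it is and change only the method that evaluates the energy. Set side by side, on the geometries optimised at B3LYP-D3(BJ)/def2-SVP, the saddle point's and those of the minima on both sides, the barrier in electronic energy above the separated molecules in the gas phase comes to 23.6 kcal/mol at B3LYP-D3(BJ)/def2-SVP, 27.8 kcal/mol at M06-2X/def2-TZVP, 30.2 kcal/mol at ωB97X-D/def2-TZVP and 26.8 kcal/mol at ωB97M-V/def2-TZVP.

One saddle point thus carries four values, and each can be set against the method that supplied the geometries. For one of the methods, going from B3LYP-D3(BJ)/def2-SVP to M06-2X/def2-TZVP//B3LYP-D3(BJ)/def2-SVP, in electronic energy in the gas phase, raises the barrier, counted from the separated molecules, by 4.3 kcal/mol. For another, going from B3LYP-D3(BJ)/def2-SVP to ωB97X-D/def2-TZVP//B3LYP-D3(BJ)/def2-SVP, in electronic energy in the gas phase, raises the barrier, counted from the separated molecules, by 6.6 kcal/mol.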